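`C[C:7](=O)[C:6](C)(C)N[C:5](N)=[O:2]`

Four atoms make up the ring in which the bonds change at the saddle point: C5, C6, C7 and O2, in the reaction `C[C:7](=O)[C:6](C)(C)N[C:5](N)=[O:2]>>C[C:7](=O)[O:2][C:5]1(N)N[C:6]1(C)C`. What changes in this step is this: a carbon-carbon bond forms, a carbon-oxygen bond forms, a carbon-carbon bond breaks and a carbon-oxygen double bond becomes a single bond; the class of this step holds steps that start from one molecule, taken from two public data sets and computed anew, that share one pattern of such changes with it. Membership goes by the changing bonds and by which of them share an atom, not by what else the molecule bears; the largest member has 10 non-hydrogen atoms.

What is the starting molecule? It is a urea whose side chain carries a ketone. C5 is the urea carbon: it bears the doubly bonded O2, an amino group and a second nitrogen. That second nitrogen links C5 to C6, a carbon with two methyl groups and no hydrogen. The fourth bond of C6 goes to C7, the ketone carbon, which bears a methyl group and its own doubly bonded oxygen.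

How do the four ring atoms stand to one another in this molecule? O2 and C7 are the two ends of one chain, which runs from O2 through C5, the second nitrogen and C6 to C7. C6 and C7 are direct neighbours, as are C5 and O2, while the nitrogen stands between C5 and C6.

Which bonds change? C6-C7 breaks, C7-O2 forms and C6-C5 forms, all in the same step, and C5-O2 drops to a single bond.

What is new in the product? A three-membered ring of C5, C6 and the nitrogen between them. C5 now has four single bonds: to the ring nitrogen, C6, the amino group and O2. O2 links C5 to C7, and C7 is now the carbonyl carbon of an acetate ester.

The two barriers are taken from the minimum at the reactant end of the path; one level serves throughout, B3LYP-D3(BJ)/def2-SVP in the gas phase, for geometries and harmonic frequencies too; in this class one molecule passes through the saddle point. Vibrations keep half a quantum each even at absolute zero: the zero-point energy; its change on the way to the saddle point goes into the barrier. This step has an electronic barrier of 81.0 kcal/mol; with zero-point energy it stands at 78.2 kcal/mol: a correction of -2.8 kcal/mol. 118 of this class's steps give a median correction of -2.3 kcal/mol; their middle four fifths span -3.8 kcal/mol to -1.5 kcal/mol; the step told here lies inside that range. With only the electronic barrier of a further step in hand: take off 2.3 kcal/mol, keep 1.5 kcal/mol as margin; at least four of five counted steps lay inside. For this step the median correction gives 78.7 kcal/mol, the computed barrier 78.2 kcal/mol: a gap of 0.5 kcal/mol, inside the margin.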